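The starting material `C[Si](C)(C)O[C:2]([CH2:6][O:8][CH:3]=[CH2:9])=[CH2:5]` is an ether in which O8 joins two unsaturated fragments. On one side O8 is bonded to C3, which is drawn with a double bond to the terminal methylene C9. On the other side O8 is bonded to the methylene C6, and C6 is attached to C2, which carries a double bond to the terminal methylene C5. The only substituent on the reacting atoms is the trimethylsilyloxy group on C2; every other reacting carbon bears hydrogen alone. In the product `C[Si](C)(C)O[C:2](=[CH2:6])[CH2:5][CH2:9][CH:3]=[O:8]` the carbon chain has been lengthened. C9-C5 forms. O8-C6 breaks. C3-O8 rises to a double bond, giving an aldehyde, and C6-C2 rises to a double bond, which keeps the silyloxy group on an alkene carbon. C9-C3 drops to a single bond, as does C2-C5. At the transition state the reacting atoms form a ring of six atoms, in a chair shape.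

What would one expect from these structures alone? The forecaster reasoned, probably mistakenly, that the silyloxy group on C2 would push electron density toward C6 and would support positive character developing there as the ether bond stretches (in the starting material the group donates toward C5, and from the middle carbon of the allyl unit it cannot delocalise a positive charge at C6). It reasoned that the cleavage of O8-C6 should therefore run ahead of the closing of C9-C5. The forecaster judged that a step toward an aldehyde should be energetically favourable, so that the transition state should not come late. It reasoned also that the ether bond would have to stretch before the new bond could repay anything, and it therefore expected a saddle point in the middle of the bond changes. The forecaster thought that the substituent on C2 would ease the barrier relative to an unsubstituted parent, and its estimate of the height was made with that allowance. It expected no intermediate, only a single continuous passage.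

Two conventions are needed for following the path. For the energies, energies are given in electronic energy at B3LYP-D3(BJ)/def2-SVP in the gas phase, unless something else is named, and a barrier is counted from the minimum at the reactant end of the path. For the bonds, by bond order is meant the Wiberg bond order in the IAO basis, by charge the IAO charge.

The place to look on the reactant side of the summit is the pair of bonds that close and open the ring: at 24% of the stretch of the path in which the bonds change the electronic energy at B3LYP-D3(BJ)/def2-SVP in the gas phase is 25.4 kcal/mol above the minimum at the reactant end of the path, with C9-C5 at 2.52 Å (bond order 0.15), O8-C6 at 1.77 Å (0.64). The summit itself comes next, and the calculation gives a 28.5 kcal/mol barrier in electronic energy above the minimum at the reactant end of the path at B3LYP-D3(BJ)/def2-SVP in the gas phase; a single-point evaluation on the same geometry yields a 33.9 kcal/mol barrier in electronic energy above the minimum at the reactant end of the path at ωB97M-V/def2-TZVP//B3LYP-D3(BJ)/def2-SVP in the gas phase. Regarding the height, the blind forecast of 25.0 kcal/mol for the barrier in electronic energy above the minimum at the reactant end of the path at B3LYP-D3(BJ)/def2-SVP in the gas phase was 3.5 kcal/mol too low. On the location of the summit, the blind forecast that the transition state would be central holds: judged by how far the bond changes have come, the transition state is central.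

What remains is the state of the same two bonds near the product end, where the aldehyde and the new carbon chain are in place: at 97% of the stretch of the path in which the bonds change the electronic energy at B3LYP-D3(BJ)/def2-SVP in the gas phase is 3.3 kcal/mol below the minimum at the reactant end of the path, with C9-C5 at 1.67 Å (bond order 0.91), O8-C6 at 2.43 Å (0.04). As to the sequence of the two bonds, the blind forecast that O8-C6 would change before C9-C5 along the path holds: along the path C9-C5 lags behind O8-C6. The forecast that the path would run in one stage holds: the path runs in one stage.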